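`O=[S@@:5]1[CH2:6][C:3](Cl)=[CH:9][CH2:4][O:7]1`

How do the bonds C6-S5, C4-O7, C6-C3, C9-C4, O7-S5 and C3-C9 change in the step `O=[S@@:5]1[CH2:6][C:3](Cl)=[CH:9][CH2:4][O:7]1>>O=[S:5]=[O:7].Cl[C:3](=[CH2:6])[CH:9]=[CH2:4]`, and what barrier does the calculation give for it? As drawn, from left to right, this step is a retro-hetero-Diels-Alder loss of sulfur dioxide from a sultine to a diene.

The bonds C6-S5 and C4-O7 break. C6-C3 rises to a double bond, C9-C4 rises to a double bond, and O7-S5 rises to a double bond, while C3-C9 drops to a single bond. No two atoms that are apart in the reactant are bonded in the products, so the step makes no new connection between atoms.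

The reactant `O=[S@@:5]1[CH2:6][C:3](Cl)=[CH:9][CH2:4][O:7]1` is a six-membered ring that runs S5, C6, C3, C9, C4, O7 and back to S5. S5 and O7 are neighbours, and the four carbons make one chain from C6 to C4. S5 is drawn with a defined configuration and bears an unlabelled oxygen on a double bond, which it keeps. C6 is a methylene carbon joining S5 to C3, and C4 is a methylene carbon joining C9 to O7. C3 bears the chlorine atom and no hydrogen, and C9 bears one hydrogen.

In sulfur dioxide `O=[S:5]=[O:7]`, S5 carries two double bonds to oxygen, one of them to O7. In the diene `[CH2:4]=[CH:9][C:3](=[CH2:6])Cl`, C6 and C4 are the two methylene ends, each on a new double bond, and the chlorine atom remains on C3. In the transition state the reacting atoms form a ring of six atoms, and its shape is endo.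

Electronic energies in the gas phase, barriers from the reactant at its lowest located minimum; both levels on geometries from B3LYP-D3(BJ)/def2-SVP. This step's barrier reads 21.3 kcal/mol at B3LYP-D3(BJ)/def2-SVP and 25.1 kcal/mol at ωB97M-V/def2-TZVP, a move by +3.8 kcal/mol. For that change the class's median is +5.3 kcal/mol over 82 steps computed alike; eight of ten lie between +3.5 kcal/mol and +8.0 kcal/mol; this step lies inside that span. Add the class's median to a barrier at B3LYP-D3(BJ)/def2-SVP: in eight of ten or more of these steps the sum lay within 2.7 kcal/mol of the barrier at ωB97M-V/def2-TZVP; on a next step of the class allow for as much. On this step itself 21.3 kcal/mol with the median added gives 26.6 kcal/mol, 1.5 kcal/mol from the 25.1 kcal/mol at ωB97M-V/def2-TZVP: within that allowance; without the median added the miss is 3.8 kcal/mol; this step is one of the 82 steps counted.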